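`C[C:9]#[N+:6][CH2-:5].C/[CH:3]=[CH:4]/C1CCC1>>C[C:9]1=[N:6][CH2:5][C@@H:3](C)[C@@H:4]1C1CCC1`

`C[C:9]#[N+:6][CH2-:5].C/[CH:3]=[CH:4]/CC#N>>C[C:9]1=[N:6][CH2:5][C@@H:3](C)[C@@H:4]1CC#N`

Read from left to right, both reactions drawn here are of one class: each is a 1,3-dipolar cycloaddition of a nitrile ylide to an alkene.

One change separates the two drawings: the group on C4. In the cyclobutyl member that group is a cyclobutyl ring, joined to C4 through one of its ring carbons. In the cyanomethyl member it is a methylene carrying a cyano group. Everything else is shared. The nitrile ylide is the same molecule in both: a methyl on C9, C9 triple-bonded to the positively charged N6, and N6 attached to C5, the negatively charged methylene carbon. Its partner is an open-chain alkene, drawn trans, with the double bond between C3 and C4 and a methyl on C3. Two bonds form, C9-C4 and C5-C3, and none is drawn as breaking. C4-C3 drops to a single bond. Note for later: the varied group sits directly on C4, an atom that takes on one of the new bonds, and the cyano group of the cyanomethyl member stands one carbon away from C4. Each product is a five-membered ring of one nitrogen and four carbons. The ring runs C9, N6, C5, C3, C4; its one double bond is the carbon-nitrogen one, and C3 and C4 are drawn as stereocentres.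

All barriers here are electronic energies in the gas phase; the zero of both barriers is the separated molecules; no structure is optimised anew for either level: the geometries are those of B3LYP-D3(BJ)/def2-SVP; gaps of 1.0 kcal/mol or less are left uncalled.

At B3LYP-D3(BJ)/def2-SVP, the cyclobutyl member has a barrier of 5.5 kcal/mol and the cyanomethyl member one of 3.0 kcal/mol: the two lie 2.5 kcal/mol apart, and the cyanomethyl member has the lower barrier.

At ωB97M-V/def2-TZVP the barrier is 8.4 kcal/mol for the cyclobutyl member and 5.9 kcal/mol for the cyanomethyl member, a gap of 2.5 kcal/mol with the cyanomethyl member as the lower.

With the change of level the cyclobutyl member's barrier moves by +2.9 kcal/mol and the cyanomethyl member's by +2.9 kcal/mol: taken as the cyanomethyl member's barrier less the cyclobutyl member's, the gap is -2.5 kcal/mol before the change and after, the same to the tenth.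

For the 128 pairs counted in this class, which 130 reactions make up, a gap moves by 0.2 kcal/mol in the median where a barrier moves by 2.9 kcal/mol (sizes alone), and by 0.6 kcal/mol or less in eight pairs of ten; taken over the 94 pairs whose gap is called at B3LYP-D3(BJ)/def2-SVP: the same order at ωB97M-V/def2-TZVP in 93, the other order in none, too close to call in 1; the class's count takes in this pair too.

When a further pair of the class is taken up, the gap at B3LYP-D3(BJ)/def2-SVP carries over to ωB97M-V/def2-TZVP as it is, within 0.6 kcal/mol in eight cases of ten; a single barrier is another matter: its median move, 2.9 kcal/mol, is at least twice the gap's, 0.2 kcal/mol; these numbers are on the change of level alone, not on how true either level is.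

The gap of this pair moves by 0.0 kcal/mol, which lies within the 0.6 kcal/mol that covers eight cases of ten; the pair's order holds: the cyanomethyl member has the lower barrier at B3LYP-D3(BJ)/def2-SVP and at ωB97M-V/def2-TZVP.

How often such an estimate holds was counted on some computed cases of the class; for further cases it may hold less often.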